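Notes to self on this ring closure, starting from what the drawing shows. The reactant is `[N:4](/[CH:3]=[CH2:6])=[NH+:9]/[CH2-:7]`, an open chain of five heavy atoms. At one end sits C7, a methylene carbon drawn with a negative formal charge. It is bonded to N9, which carries one hydrogen and a positive formal charge and is drawn with a double bond to N4. N4 carries a vinyl group: C3, with one hydrogen, is double-bonded to the terminal methylene C6. No other substituents anywhere, only hydrogens. The two chain ends are C7 and C6, both methylene carbons.

The product is `[N:4]1=[CH:3][CH2:6][CH2:7][NH:9]1`, a ring of five atoms with no formal charges left. Comparing the two drawings: C7-C6 forms, and that is the one new bond. C6-C3 drops to a single bond. C3-N4 rises to a double bond, and N4-N9 drops to a single bond. The hydrogen on N9 stays where it is, and nothing breaks. At the transition state the reacting atoms form a ring of five atoms, the same five that make up the product ring.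

Questions to carry along the path. Where in the stretch of bond changes does the transition state lie? Do the bonds change in a single sweep or in separate phases? How high is the barrier, and how long is C7-C6 at the points I look at?

Conventions, so that I can still read the numbers later. On terms, by bond order is meant the Wiberg bond order in the IAO basis, by charge the IAO charge. On energies, barriers are counted from the minimum at the reactant end of the path; unless something else is named they are given in electronic energy, in the gas phase, at B3LYP-D3(BJ)/def2-SVP.

Now walk from the reactant end. The thing to locate on the way up is the top of the profile: the transition state comes at 38% of the stretch of the path in which the bonds change. On its character, judged by how far the bond changes have come, the transition state is early. The height of that top is the next item, and the optimised path has a barrier in electronic energy above the minimum at the reactant end of the path at B3LYP-D3(BJ)/def2-SVP in the gas phase that comes to 14.0 kcal/mol. A single-point energy on the same geometries yields a barrier in electronic energy above the minimum at the reactant end of the path at ωB97M-V/def2-TZVP//B3LYP-D3(BJ)/def2-SVP in the gas phase that comes to 12.6 kcal/mol.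

As for the sequence question, along the path the bonds change in one stage.

Past the top, the place to watch is the gap between the two methylene ends, C7 and C6, which is the only contact in the molecule that has to turn into a bond. A useful marker for it: C7-C6 is half changed at 49% of the stretch of the path in which the bonds change. At that same place I want the energy and the distance side by side. 49% into the stretch of the path in which the bonds change, the electronic energy at B3LYP-D3(BJ)/def2-SVP in the gas phase stands at 12.8 kcal/mol above the minimum at the reactant end of the path; C7-C6 is 2.29 Å long (bond order 0.58).

What to look at next is the product end of the stretch, again at the two former chain ends, now as ring neighbours. The items to note are the length of the new bond, its bond order, and where the energy stands relative to the starting minimum. 98% into that stretch the energy stands at -23.8 kcal/mol; C7-C6 is 1.74 Å long (bond order 0.96).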